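A: One saddle point, many numbers: what is the barrier of this step?

B: Two bonds have to form in `c1ccc([C:8]#[N+:3][S-:4])cc1.O=C[CH:2]=[CH2:1]>>O=C[C@@H:2]1[S:4][N:3]=[C:8](c2ccccc2)[CH2:1]1`: C8-C1 and S4-C2. C1-C2 drops to a single bond, and C8-N3, drawn triple on the left, stands double on the right. The phenyl group stays on C8 and the carbonyl group stays on C2. The product holds a five-membered ring of one sulfur, one nitrogen and three carbons.

The step drawn here, read from left to right, is a 1,3-dipolar cycloaddition of a nitrile sulfide to an alkene.

How high is the climb to the saddle point, and how far does that figure move when the kind of energy or the starting point changes?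

To have one reference, the level is ωB97M-V/def2-TZVP//B3LYP-D3(BJ)/def2-SVP in the gas phase, the energies are given in electronic energy and a barrier is counted from the separated molecules, unless something else is named. For this step the calculation gives a barrier of 5.7 kcal/mol in electronic energy above the separated molecules at ωB97M-V/def2-TZVP//B3LYP-D3(BJ)/def2-SVP in the gas phase. From that bare figure we go through the other kinds of energy, one at a time. Next comes a barrier of 6.9 kcal/mol in electronic energy with zero-point energy above the separated molecules at ωB97M-V/def2-TZVP//B3LYP-D3(BJ)/def2-SVP in the gas phase.

The enthalpy of activation is the difference in enthalpy between the saddle point and its starting point. For this step that entry is a barrier of 6.4 kcal/mol in enthalpy above the separated molecules at ωB97M-V/def2-TZVP//B3LYP-D3(BJ)/def2-SVP in the gas phase.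

Free energy is the next kind, and its computed value is a barrier of 18.7 kcal/mol in free energy (harmonic, 1 atm) above the separated molecules at ωB97M-V/def2-TZVP//B3LYP-D3(BJ)/def2-SVP in the gas phase. Treating the low modes after Grimme gives a barrier of 19.5 kcal/mol in free energy (low modes after Grimme, 1 atm) above the separated molecules at ωB97M-V/def2-TZVP//B3LYP-D3(BJ)/def2-SVP in the gas phase. Changing the standard state, we reach a barrier of 16.8 kcal/mol in free energy (harmonic, 1 M) above the separated molecules at ωB97M-V/def2-TZVP//B3LYP-D3(BJ)/def2-SVP in the gas phase. With the low modes after Grimme once again, the entry is a barrier of 17.6 kcal/mol in free energy (low modes after Grimme, 1 M) above the separated molecules at ωB97M-V/def2-TZVP//B3LYP-D3(BJ)/def2-SVP in the gas phase.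

Every figure so far starts from the separated molecules. The two partners also form a complex, a minimum at the reactant end of the path, and this gives a second place to start. From that complex the calculation gives a barrier of 12.7 kcal/mol in electronic energy above the complex of the two partners at ωB97M-V/def2-TZVP//B3LYP-D3(BJ)/def2-SVP in the gas phase. Free energy from the same zero comes to a barrier of 13.7 kcal/mol in free energy (low modes after Grimme, 1 atm) above the complex of the two partners at ωB97M-V/def2-TZVP//B3LYP-D3(BJ)/def2-SVP in the gas phase.

How far apart do the two zeros lie? Counted from the complex of the two partners the barrier in electronic energy at B3LYP-D3(BJ)/def2-SVP in the gas phase is 9.6 kcal/mol higher than counted from the separated molecules. The depth of the complex is no sharp number here: in a double-zeta basis close partners borrow each other's basis functions, and that lowers both the complex and the transition state by a few kcal/mol against the separated molecules.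

Now to where the step leads. The path ends with a reaction energy that comes to -43.7 kcal/mol in electronic energy between the minima at the two ends of the path at ωB97M-V/def2-TZVP//B3LYP-D3(BJ)/def2-SVP in the gas phase. The same path also shows a reaction energy that comes to -33.5 kcal/mol in electronic energy between the minima at the two ends of the path at B3LYP-D3(BJ)/def2-SVP in the gas phase.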